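Note to self: start from the groups at the reacting atoms of `O=[C:5]1C[N:1]=[CH:2][O:7]1`. C5 is a carbonyl carbon with its oxygen outside the ring, and it carries O7 and a methylene group; N1 sits on that same methylene group and is double-bonded to C2; C2 carries one hydrogen and O7. The step as drawn: `O=[C:5]1C[N:1]=[CH:2][O:7]1>>O=[C:5]1C[N:1]1[CH:2]=[O:7]`. The class of this step gathers steps that start from one molecule, drawn from two public data sets and recomputed alike, in each of which, as here, a carbon-nitrogen bond forms, a carbon-oxygen bond breaks, a carbon-oxygen single bond becomes a double bond and a carbon-nitrogen double bond becomes a single bond. In the steps of one class the same bonds change and the same ones share an atom; the members have at most 9 non-hydrogen atoms. One molecule goes in and one comes out, with the same atoms on both sides, and neither bears a formal charge. The reactant is a five-membered ring of C5, the methylene carbon, N1, C2 and O7, with no substituent beyond the carbonyl oxygen. C5-N1 forms across that ring, and C5-O7 breaks, which opens the ring at the ester link. N1-C2 drops to a single bond and C2-O7 rises to a double bond. At the saddle point C5, N1, C2 and O7 form a ring of four atoms. New in `[O:7]=[CH:2][N:1]1C[C:5]1=O` is a three-membered lactam ring of C5, the methylene carbon and N1: C5 now bears N1 in place of O7, and N1 now bears a formyl group, made of C2, its hydrogen and O7. The geometries come from B3LYP-D3(BJ)/def2-SVP; the barriers, electronic energies in the gas phase, count from the minimum at the reactant end of the path. 54.3 kcal/mol at B3LYP-D3(BJ)/def2-SVP, 53.6 kcal/mol at ωB97M-V/def2-TZVP: this step's barrier moves by -0.7 kcal/mol between the two. The class's own record, 50 steps computed alike: a median move of +1.5 kcal/mol, eight of ten from +0.1 kcal/mol to +4.7 kcal/mol: this step lies under the lower end of that span. The class's median move, +1.5 kcal/mol, is smaller than the allowance, so it is the allowance that counts; for a next step of this class computed alike, add the class's median to its barrier at B3LYP-D3(BJ)/def2-SVP and allow 3.2 kcal/mol either way for the barrier at ωB97M-V/def2-TZVP: it held in eight of ten or more of these steps. Left as it stands, this step's 54.3 kcal/mol at B3LYP-D3(BJ)/def2-SVP lies 0.7 kcal/mol from its barrier at ωB97M-V/def2-TZVP; once the median is added the distance is 2.2 kcal/mol (the sum: 55.8 kcal/mol): within the allowance; on this step the median added makes the miss larger, not smaller; the allowance is the greater distance from the median to an end of the span, so a step past the end nearer the median may still lie within it. This step is one of the 50 steps counted.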